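The ring of atoms in which the bonds change has five members, three nitrogens from one molecule and two carbons from the other, as the reaction lays out: `Fc1c(F)c(F)c([N:7]=[N+:6]=[N-:4])c(F)c1F.C[C:1]([N+](=O)[O-])=[CH2:3]>>C[C@@:1]1([N+](=O)[O-])[N:4]=[N:6][N:7](c2c(F)c(F)c(F)c(F)c2F)[CH2:3]1`. As drawn, from left to right, this step is a 1,3-dipolar cycloaddition of an azide to an alkene. On the left stand two molecules. The azide `[N-:4]=[N+:6]=[N:7]c1c(F)c(F)c(F)c(F)c1F` is a chain of three nitrogens, N7, N6 and N4, with N7 bonded to a benzene ring that carries five fluorine atoms; N6 is drawn with a positive charge and N4 with a negative charge. The alkene `[CH2:3]=[C:1](C)[N+](=O)[O-]` has its double bond between C1 and C3. The nitro group and the methyl group sit on C1, and C3 is a methylene end with two hydrogens. On the right stands one molecule, `C[C@:1]1([N+](=O)[O-])[CH2:3][N:7](c2c(F)c(F)c(F)c(F)c2F)[N:6]=[N:4]1`, with those five atoms closed into a ring. Two bonds form: N7-C3 joins the nitrogen that bears the aryl group to the methylene end, and N4-C1 joins the end nitrogen of the azide to the carbon with the nitro group. C3-C1 drops to a single bond, and N7-N6 drops to a single bond. The charges drawn on N6 and N4 are gone on the product side. No connection between atoms is lost. C1 has become a stereocentre, and the product is drawn with one configuration there. The class is one in which two molecules become one; each reaction energy is the difference between the separate, relaxed molecules of the two sides: what the product side has, less what the reactant side has; geometries, harmonic frequencies and energies are all computed at B3LYP-D3(BJ)/def2-SVP in the gas phase; each species counts as an ideal gas at 1 atm, 298.15 K. In electronic energy the reaction energy is -25.2 kcal/mol, in free energy -8.1 kcal/mol: this step's correction comes to +17.1 kcal/mol. Two molecules end as one, so free motion has turned into vibration: the entropy term alone comes to +14.3 kcal/mol; zero-point energy and thermal enthalpy make up the other +2.8 kcal/mol of the correction. Class aside, over 22,021 computed steps in which two molecules become one, none larger than 28 non-hydrogen atoms, the median of the corrections is +18.1 kcal/mol and four in five fall between +16.1 kcal/mol and +19.7 kcal/mol; for a similar step of a class not counted here: add 18.1 kcal/mol to its electronic reaction energy; margin 2.0 kcal/mol. That count is mostly of cycloadditions, though, and a whole class of any kind can lie outside its margin, often at about 15 kcal/mol. +17.5 kcal/mol is the median correction of 636 counted steps of this one class; four in five of them lie from +16.6 kcal/mol to +18.5 kcal/mol; the step told here stands inside that range. On a further step of the class the estimate of the reaction energy in free energy is its electronic reaction energy plus 17.5 kcal/mol, give or take 1.0 kcal/mol (how far that range reaches from its median); neither margin says how accurate a reaction energy is at this level: each measures the spread of the correction. This step by the coarser rule: -7.1 kcal/mol, against -8.1 kcal/mol from the calculation, a gap of 1.0 kcal/mol, inside that rule's margin of 2.0 kcal/mol. By the class's rule the estimate is -25.2 kcal/mol plus 17.5 kcal/mol, or -7.7 kcal/mol: a gap of 0.4 kcal/mol to the computed -8.1 kcal/mol, inside that rule's margin of 1.0 kcal/mol; here the class's rule comes nearer.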